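`Clc1ccc([CH:7]=[N+:8]=[N-:5])cc1.NC(=O)[CH:4]=[CH2:6]`

Which bonds have to be made, and which have to give up order, among C7, N8, N5, C4 and C6 in `Clc1ccc([CH:7]=[N+:8]=[N-:5])cc1.NC(=O)[CH:4]=[CH2:6]>>NC(=O)[C@H:4]1[C@H:7](c2ccc(Cl)cc2)[N:8]=[N:5][CH2:6]1`? The step drawn here, read from left to right, is a 1,3-dipolar cycloaddition of a diazo compound to an alkene.

Two bonds form: C7-C4 and N5-C6. Nothing breaks outright here. C7-N8 drops to a single bond, and C4-C6 drops to a single bond.

What are the two molecules? The one on the left is the diazo compound. Its C7 carries one hydrogen and a phenyl ring with a chlorine para to the diazo carbon. C7 is double-bonded to N8, and N8 is double-bonded to the terminal nitrogen N5. As drawn, N8 has the formal plus charge and N5 the formal minus charge. The partner is acrylamide. Its C4 carries one hydrogen and the primary amide group, and it is double-bonded to C6, a methylene end.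

Which atoms meet? You pair C7, the diazo carbon, with C4, the alkene carbon that holds the amide group. The terminal nitrogen N5 meets the methylene end C6. The chlorine and the amide group stand untouched on both sides of the arrow. At the saddle point the reacting atoms form a ring of five atoms, and the amide carbonyl group there is s-cis to the reacting C4-C6 double bond.

What is new in the product? You now have a five-membered ring of C4, C7, N8, N5 and C6, with no formal charges and a double bond between N8 and N5 as drawn. C7 keeps its aryl ring and C4 its amide group, and each is now a stereocentre drawn with a defined configuration.

Geometries from B3LYP-D3(BJ)/def2-SVP; on them electronic energies in the gas phase, barriers from the separated molecules. From B3LYP/def2-SVP to B3LYP-D3(BJ)/def2-SVP this step's barrier goes from 16.0 kcal/mol to 7.2 kcal/mol: by -8.8 kcal/mol. In its class, 633 steps computed alike, the same change comes to -8.4 kcal/mol in the median and to between -10.2 kcal/mol and -6.8 kcal/mol in eight of ten: this step lies inside that span. What to allow for on a next step of this class computed alike: 1.8 kcal/mol around the barrier at B3LYP/def2-SVP with the class's median added, as in eight of ten or more of these steps. Held against this step: the sum, 7.6 kcal/mol, lies 0.4 kcal/mol from the barrier at B3LYP-D3(BJ)/def2-SVP, 7.2 kcal/mol: inside the allowance.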